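The groups around the reacting atoms can be read straight from the drawing: `Br[C:7]#[N+:1][O-:9].C/[N:3]=[CH:5]/CC(F)F>>C[N:3]1[C:7](Br)=[N:1][O:9][C@H:5]1CC(F)F`. On the left, C7 carries a bromine atom and is triply bonded to N1. N1 bears a formal positive charge and is joined to O9, which bears a formal negative charge. In the second reactant, N3 carries a methyl group and is doubly bonded to C5. C5 carries one hydrogen and a methylene group, and that methylene group bears a difluoromethyl group. Between the two sides of the arrow, C7-N3 forms and O9-C5 forms, so a ring of five atoms closes: N3, C7, N1, O9 and C5. N3-C5 drops to a single bond, and C7-N1 drops to a double bond. In the product, C7 keeps its bromine atom, N3 its methyl group and C5 its side chain.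

As drawn, from left to right, this step is a 1,3-dipolar cycloaddition of a nitrile oxide to an imine.

How high is the barrier of this step? From where is it counted, and what becomes of the number when the level of theory or the medium is changed? Unless something else is named, barriers are counted from the separated molecules and given in electronic energy, in the gas phase, at ωB97M-V/def2-TZVP//B3LYP-D3(BJ)/def2-SVP. For this step the calculation arrives at a barrier of 7.8 kcal/mol at ωB97M-V/def2-TZVP//B3LYP-D3(BJ)/def2-SVP in the gas phase, in electronic energy, above the separated molecules.

The two partners also meet in a complex at the reactant end of the path, and that minimum is a starting point of its own. The same saddle point carries a barrier of 13.1 kcal/mol at ωB97M-V/def2-TZVP//B3LYP-D3(BJ)/def2-SVP in the gas phase, in electronic energy, above the complex of the two partners. How far apart do the two starting points lie for the level of the geometries? Counted from the complex of the two partners the barrier in electronic energy at B3LYP-D3(BJ)/def2-SVP in the gas phase is 7.6 kcal/mol higher than counted from the separated molecules. Keep basis-set superposition in mind: with a double-zeta basis, partners that sit close use each other's basis functions, so the complex and the saddle point both come out a few kcal/mol too low relative to the separated molecules.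

The next thing to vary is the level of theory, with the geometries held fixed. In the calculation, one set of structures, the saddle point and the minima on both sides as optimised at B3LYP-D3(BJ)/def2-SVP, gives a barrier in electronic energy above the separated molecules in the gas phase of 2.6 kcal/mol at B3LYP-D3(BJ)/def2-SVP, 6.8 kcal/mol at ωB97X-D/def2-SVP, 10.2 kcal/mol at ωB97X-D/def2-TZVP and 7.8 kcal/mol at ωB97M-V/def2-TZVP. Measured against the level of the geometries, from B3LYP-D3(BJ)/def2-SVP to ωB97X-D/def2-SVP//B3LYP-D3(BJ)/def2-SVP the barrier, counted from the separated molecules, rises by 4.2 kcal/mol; both barriers are in electronic energy in the gas phase. With the triple-zeta basis, from B3LYP-D3(BJ)/def2-SVP to ωB97X-D/def2-TZVP//B3LYP-D3(BJ)/def2-SVP the barrier, counted from the separated molecules, rises by 7.6 kcal/mol; both barriers are in electronic energy in the gas phase.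

The medium comes last, and each of two solvents enters through two continuum models. For the first solvent, going from the gas phase to a conductor-like polarizable continuum model of acetonitrile at B3LYP-D3(BJ)/def2-SVP, in electronic energy, raises the barrier, counted from the separated molecules, by 2.0 kcal/mol. With its second model, going from the gas phase to the SMD (solvation model based on density) continuum model of acetonitrile at B3LYP-D3(BJ)/def2-SVP, in electronic energy, moves the barrier, counted from the separated molecules, by 1.0 kcal/mol: the two values count as about the same. For the other solvent, going from the gas phase to a conductor-like polarizable continuum model of toluene at B3LYP-D3(BJ)/def2-SVP, in electronic energy, raises the barrier, counted from the separated molecules, by 1.1 kcal/mol. With its second model, going from the gas phase to the SMD (solvation model based on density) continuum model of toluene at B3LYP-D3(BJ)/def2-SVP, in electronic energy, moves the barrier, counted from the separated molecules, by 0.7 kcal/mol: the two values count as about the same.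

Where does the ring closure lead? The step has a -39.8 kcal/mol reaction energy at B3LYP-D3(BJ)/def2-SVP in the gas phase, in electronic energy, between the minima at the two ends of the path. It has a -47.6 kcal/mol reaction energy at ωB97M-V/def2-TZVP//B3LYP-D3(BJ)/def2-SVP in the gas phase, in electronic energy, between the minima at the two ends of the path.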